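`C[C:7]([CH3:5])=[C:4](C)[C:2](c1ccc(C#N)cc1)=[O:3]>>C[C:7](=[CH2:5])/[C:4](C)=[C:2](/c1ccc(C#N)cc1)[OH:3]`

`C[C:7]([CH3:5])=[C:4](C)[C:2](c1c(F)c(F)c(F)c(F)c1F)=[O:3]>>C[C:7](=[CH2:5])/[C:4](C)=[C:2](/c1c(F)c(F)c(F)c(F)c1F)[OH:3]`

As drawn, from left to right, either reaction is a [1,5] sigmatropic shift of hydrogen from a methyl group, cis to the carbonyl group, to the oxygen of an enone or enal, giving a dienol.

The single change between the two structures is the aryl group on C2. In the 4-cyanophenyl member, this group is a benzene ring bearing a cyano group at the position opposite its bond to C2; in the pentafluorophenyl member, it is a benzene ring with a fluorine atom on each of its five other carbons. Each reactant is an aryl ketone: the carbonyl carbon C2 is double-bonded to O3 and single-bonded to C4, and C4 carries a methyl group and is double-bonded to C7. C7 bears two methyl groups, and the carbon of one of them is C5, which holds the migrating hydrogen H5. In both reactions, the H5-C5 bond breaks and the H5-O3 bond forms. Along the chain between these two ends, C5-C7 rises to a double bond, C7-C4 drops to a single bond, C4-C2 rises to a double bond and C2-O3 drops to a single bond. The changed group sits on C2, an atom that forms no new bond and breaks none as drawn; C2 is bonded directly to O3, the atom that takes up H5. Each product is a dienol: C5 is a methylene end double-bonded to C7, which keeps one methyl group; C4 keeps its methyl group and is double-bonded to C2; and C2 carries the aryl group and the hydroxyl group made up of O3 and the former H5.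

Each structure is optimised at B3LYP-D3(BJ)/def2-SVP, and the harmonic frequencies are computed on it at the same level; the numbers compared are barriers at B3LYP-D3(BJ)/def2-SVP in the gas phase; both members' barriers are counted from the reactant at its lowest located minimum; a gap is called only where it is larger than 1.0 kcal/mol; the zero-point-corrected energy is the electronic energy plus the zero-point energy of the harmonic vibrations.

In electronic energy, the 4-cyanophenyl member has a barrier of 27.6 kcal/mol and the pentafluorophenyl member one of 26.0 kcal/mol; between the two lies a gap of 1.6 kcal/mol, the pentafluorophenyl member being the lower.

For the 4-cyanophenyl member the barrier in the zero-point-corrected energy is 25.1 kcal/mol, for the pentafluorophenyl member it is 23.2 kcal/mol, a gap of 1.9 kcal/mol with the pentafluorophenyl member as the lower.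

The barriers move by -2.5 kcal/mol for the 4-cyanophenyl member and by -2.8 kcal/mol for the pentafluorophenyl member between electronic energy and the zero-point-corrected energy; the gap, the pentafluorophenyl member's barrier less the 4-cyanophenyl member's, goes from -1.6 kcal/mol to -1.9 kcal/mol: a move of 0.3 kcal/mol.

With 93 pairs of 86 reactions of this class counted, a barrier's move has a median size of 2.6 kcal/mol, a gap's move one of 0.1 kcal/mol, and eight of ten gaps move by no more than 0.1 kcal/mol; the order that is called in electronic energy, in 36 pairs, stands in the zero-point-corrected energy in 34, is turned round in none and is too close to call in 2; this pair is among those counted.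

Should a further pair of this class come up, the gap in electronic energy carries over to the zero-point-corrected energy as it is, within 0.1 kcal/mol in eight cases of ten; against a gap's 0.1 kcal/mol, a barrier's own median move is 2.6 kcal/mol: twice as much or more; these numbers leave aside how near the harmonic treatment comes to the truth.

The gap of this pair moves by 0.3 kcal/mol, which lies beyond the 0.1 kcal/mol that covers eight cases of ten; and the order stands: the lower barrier is the pentafluorophenyl member's in electronic energy and in the zero-point-corrected energy.

How often such an estimate holds was counted on some computed cases of the class; for further cases it may hold less often.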